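What has to happen to the bonds of `C=[C:8](/[CH:1]=[CH:7]\N)[CH:6](O)[OH:5]` before it can fall apart into `O[CH:6]=[O:5]` and `C=[C:8]=[CH:1][CH2:7]N`? Read off the drawn structures: C7-H5 forms, O5-H5 breaks, C6-C8 breaks. Around these, C6-O5 rises to a double bond, C8-C1 rises to a double bond, and C1-C7 drops to a single bond. The hydrogen H5 leaves the hydroxyl oxygen O5 and arrives at C7, the carbon that bears the amino group. C6 keeps its other hydroxyl group and departs with O5 as the acid. C8, already doubly bonded to the terminal methylene group, ends as the middle carbon of an allene.

What shape lets all this happen in one step? At the saddle point the reacting atoms H5, O5, C6, C8, C1 and C7 form a ring of six atoms.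

Before any energy is quoted, a sceptic asks what kind of number it is and from where it is counted. The convention is this: energies are given in electronic energy at B3LYP-D3(BJ)/def2-SVP in the gas phase, unless something else is named, and a barrier is counted from the minimum at the reactant end of the path. The saddle point and the minima on both sides were optimised at B3LYP-D3(BJ)/def2-SVP; every other level is a single point on those structures.

How high is the barrier, and what does each of the other levels make of it? As computed, keeping the structures of the saddle point and of the minima on both sides as B3LYP-D3(BJ)/def2-SVP gave them, the barrier in electronic energy above the minimum at the reactant end of the path in the gas phase is 53.1 kcal/mol at B3LYP-D3(BJ)/def2-SVP, 53.7 kcal/mol at B3LYP/def2-SVP, 58.9 kcal/mol at M06-2X/def2-TZVP and 58.6 kcal/mol at ωB97M-V/def2-TZVP.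

What about the energy of the products' end against the reactant's end? The geometry's own level yields a reaction energy of 11.6 kcal/mol in electronic energy between the minima at the two ends of the path at B3LYP-D3(BJ)/def2-SVP in the gas phase. With the dispersion term left out, the result is a reaction energy of 10.1 kcal/mol in electronic energy between the minima at the two ends of the path at B3LYP/def2-SVP//B3LYP-D3(BJ)/def2-SVP in the gas phase. The next single points give a reaction energy of 15.2 kcal/mol in electronic energy between the minima at the two ends of the path at M06-2X/def2-TZVP//B3LYP-D3(BJ)/def2-SVP in the gas phase. The remaining level returns a reaction energy of 13.5 kcal/mol in electronic energy between the minima at the two ends of the path at ωB97M-V/def2-TZVP//B3LYP-D3(BJ)/def2-SVP in the gas phase.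

What does the dispersion term alone do to the barrier? Here at B3LYP-D3(BJ)/def2-SVP, in electronic energy, the D3(BJ) dispersion term moves the barrier, counted from the minimum at the reactant end of the path, by 0.6 kcal/mol, which counts as about the same. And which way, and by how much, do the two other levels differ from the geometry's own? In the calculation, going from B3LYP-D3(BJ)/def2-SVP to M06-2X/def2-TZVP//B3LYP-D3(BJ)/def2-SVP, in electronic energy in the gas phase, raises the barrier, counted from the minimum at the reactant end of the path, by 5.8 kcal/mol. Likewise, going from B3LYP-D3(BJ)/def2-SVP to ωB97M-V/def2-TZVP//B3LYP-D3(BJ)/def2-SVP, in electronic energy in the gas phase, raises the barrier, counted from the minimum at the reactant end of the path, by 5.5 kcal/mol.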